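Notes to self on the shift in `[H]/N=[C:3](/C)[CH2:8][N:2]=[CH2:7]`, going to `[H]/N=[C:3](/C)[N+:2]([CH2-:7])=[CH2:8]`. Bonds that matter: C3-N2 forms and C3-C8 breaks. Whole reaction with labels, for reference: `[H]/N=[C:3](/C)[CH2:8][N:2]=[CH2:7]>>[H]/N=[C:3](/C)[N+:2]([CH2-:7])=[CH2:8]`.

Reading the drawings. In the reactant C3 is the imine carbon; it carries a methyl group, the imine nitrogen with its hydrogen, and the methylene C8. C8 is joined to N2, and N2 is double-bonded to the terminal methylene C7. In the product C3 sits on N2 directly. N2 now has three carbon neighbours and a formal positive charge, C7 is drawn with a formal negative charge, and C8 is a terminal methylene. So the group at C3 moves from C8 to the neighbouring atom N2. The reacting atoms C3, C8 and N2 make a ring of three atoms at the transition state.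

The drawings also change around N2. C7-N2 drops to a single bond. C8-N2 rises to a double bond. I have nothing to follow for these two along the way, so the notes stay with the pair at C3.

Questions to carry along the path. How is the making of one bond timed against the breaking of the other? Where on the path does the transition state lie? How high is the climb?

Conventions, so that I do not mix things up when I come back to this: by bond order is meant the Wiberg bond order in the IAO basis, by charge the IAO charge. Also, the level is B3LYP-D3(BJ)/def2-SVP in the gas phase and the energies are given in electronic energy, unless something else is named; a barrier is counted from the minimum at the reactant end of the path.

Walk from the reactant end. Thing to look at in the molecule: the distance from C3 to N2 against the distance from C3 to C8, and the bond order of each. The calculation gives a point near the start of the stretch: 23% into the stretch of the path in which the bonds change, the electronic energy at B3LYP-D3(BJ)/def2-SVP in the gas phase stands at 36.1 kcal/mol above the minimum at the reactant end of the path; C3-N2 is 1.94 Å long (bond order 0.15), C3-C8 is 1.70 Å long (0.83).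

Now the timing question for the pair at C3. According to the calculation, along the path C3-N2 and C3-C8 change together. The midpoints of the two changes are worth noting down: C3-N2 is half changed at 51% of the stretch of the path in which the bonds change, and C3-C8 is half changed at 54% of that stretch.

Next, the position of the top. The calculation finds that the transition state lies at 59% of that stretch.

Height of the climb: for the path itself the calculation gives a barrier of 62.4 kcal/mol in electronic energy above the minimum at the reactant end of the path at B3LYP-D3(BJ)/def2-SVP in the gas phase. The second level, on the same geometries, gives a barrier of 68.5 kcal/mol in electronic energy above the minimum at the reactant end of the path at ωB97M-V/def2-TZVP//B3LYP-D3(BJ)/def2-SVP in the gas phase.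

Finally the product end. Same two distances at C3 to look at, same two bond orders, plus the energy that remains there. The calculation gives this point: 98% into the stretch of the path in which the bonds change, the electronic energy at B3LYP-D3(BJ)/def2-SVP in the gas phase stands at 43.1 kcal/mol above the minimum at the reactant end of the path; C3-N2 is 1.50 Å long (bond order 0.87), C3-C8 is 2.20 Å long (0.07).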